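Which bonds are made and broken in `CC[S:6]([CH2:2][CH3:1])=[N:8]S(=O)(=O)c1cccc(F)c1>>[CH2:1]=[CH2:2].CC[S:6][NH:8]S(=O)(=O)c1cccc(F)c1`, and how high is its barrier? The bond H1-N8 forms, while H1-C1 and C2-S6 break. As drawn, from left to right, this step is a syn elimination of a sulfilimine over five centres, the nitrogen taking the beta hydrogen, giving an alkene and a sulfenamide. The reactant `CC[S:6]([CH2:2][CH3:1])=[N:8]S(=O)(=O)c1cccc(F)c1` has a sulfur atom, S6, that carries two ethyl groups and a double bond to N8. The two ethyl groups are alike as drawn, and the labels mark one of them: its methylene carbon C2 is bonded to S6, and its methyl carbon C1 bears H1, one of the three hydrogens on that carbon. N8 has no hydrogen in the reactant. Its other substituent is a sulfonyl group, whose sulfur bears two oxygens and a phenyl ring with one fluorine meta to that sulfur. C1-C2, a single bond in the reactant, rises to a double bond. These two carbons make up the first product, ethylene, `[CH2:1]=[CH2:2]`. In the second product, `CC[S:6][NH:8]S(=O)(=O)c1cccc(F)c1`, N8 now bears the former H1 and is joined to S6 by a single bond, and S6 now bears one ethyl group and N8. B3LYP-D3(BJ)/def2-SVP, gas phase, for energies, geometries and harmonic frequencies alike; in this class one molecule passes through the saddle point, and both barriers count from the reactant at its lowest located minimum. Zero-point energy is what a molecule's vibrations keep at absolute zero; a barrier takes in its change from starting point to saddle point. This step shows 23.4 kcal/mol as electronic barrier and 19.8 kcal/mol with zero-point energy, hence a correction of -3.6 kcal/mol. 95 steps of the class are counted: their median correction is -3.7 kcal/mol, and four of five run from -3.9 kcal/mol to -3.5 kcal/mol; this step's correction lies inside that range. The class's lesson for a further step: electronic barrier less 3.7 kcal/mol for the barrier with zero-point energy; a margin of 0.2 kcal/mol covered at least four in five counted steps. Tried on this step: 23.4 kcal/mol with 3.7 kcal/mol taken off comes to 19.7 kcal/mol; the calculation gives 19.8 kcal/mol: 0.1 kcal/mol off, inside the margin. This step's electronic barrier is better taken from ωB97M-V/def2-TZVP, which on the same geometries gives 35.2 kcal/mol.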